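Notes to self on this step, with the reaction as drawn: `Fc1ccccc1[C:3]#[N+:6][S-:5].c1csc([CH:4]=[CH2:8])n1>>Fc1ccccc1[C:3]1=[N:6][S:5][C@H:4](c2nccs2)[CH2:8]1`. Start with what sits on and next to the reacting atoms. C3 carries a phenyl ring, and that ring has a fluorine on the carbon right beside the one bonded to C3. C3 is triple-bonded to N6, and N6 is bonded to S5, with a formal plus on N6 and a formal minus on S5. S5 is the terminal atom of this three-atom unit and carries nothing else. On the other partner, C4 carries one hydrogen and a thiazole ring, attached through the ring carbon that stands between the ring nitrogen and the ring sulfur. C8 is a plain methylene end with two hydrogens and no other group. C4 and C8 are joined by a double bond.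

The step drawn here, read from left to right, is a 1,3-dipolar cycloaddition of a nitrile sulfide to an alkene.

Now the bookkeeping. Two bonds form: C3-C8 and S5-C4. The methylene end C8 goes to the carbon bearing the fluorophenyl group, and the thiazole-bearing C4 goes to sulfur. Nothing breaks outright. C3-N6 drops to a double bond, and C8-C4 drops to a single bond. The nitrogen-sulfur link stays in place throughout. The formal charges are gone in the product, which is neutral as drawn.

Walk round the product ring: C3, N6, S5, C4, C8 and back to C3, so it has five members. C3 keeps the fluorophenyl group and its double bond to N6. C4 keeps its hydrogen and the thiazole ring, now sits between S5 and C8, and is drawn with one defined configuration. C8 is now the ring methylene between C3 and C4. In the product the thiazole ring therefore stands on the carbon bonded to the ring sulfur, and the fluorophenyl group stands on the carbon bonded to the ring nitrogen.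

At B3LYP-D3(BJ)/def2-SVP in the gas phase: electronic energies, counted from the complex of the two partners; a bond's progress is the share made of its change in Wiberg bond order between the path's two ends. The step has a barrier of 12.8 kcal/mol and a reaction energy of -29.4 kcal/mol. At the saddle point C3-C8 measures 2.22 Å (bond order 0.30) and S5-C4 measures 2.85 Å (bond order 0.20). At the saddle point the two forming bonds have come 26% of their way on the mean; its class, 410 steps computed alike, has a median of 27%, with eight of ten from 22% to 32%: this step lies inside that span. Cut in two at their median reaction energy, -33.6 kcal/mol, these steps part so: the more downhill half has its saddle points at a median of 26%, the other half at 29%: in this class the bonds have come less far at the saddle points of the more downhill steps; this step is of the less downhill half. Beside two other classes computed alike, from the most downhill on, each with its median reaction energy and the median of how far the bonds have come at its saddle points: this step's own class, 410 steps: -33.6 kcal/mol, 27%; 142 steps of the kind a loss of carbon dioxide from a beta-lactone ([2+2] cycloreversion to an alkene): -14.7 kcal/mol, 59%; 509 steps of the kind a Cope rearrangement: -2.0 kcal/mol, 49%. In this step's class the bonds have come within 5 points of the class's median in eight of ten or more of the steps: so much to allow for on a next step of the class; less far the more downhill that next step is. On the same geometries the more reliable ωB97M-V/def2-TZVP gives this step a reaction energy of -40.6 kcal/mol. At ωB97M-V/def2-TZVP the median reaction energy for this step's class would be about -44 kcal/mol in place of -33.6 kcal/mol.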